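How high is the barrier for this step? I turn to the drawing.

`[Au+:1]<-1(<-[C:5]2N(c3c(C)cc(C)cc3C)CCN2c2c(C)cc(C)cc2C)<-[C:2](#[C:4]1C)c1c(cc(-c2cccc(n2)C(=O)Nc2nn[nH]n2)cc1)[NH2:3]>>[Au:1](<-[C:5]1N(CCN1c1c(cc(cc1C)C)C)c1c(C)cc(C)cc1C)[C:2]1=[C:4](C)[NH2+:3]c2c1ccc(c2)-c1nc(ccc1)C(=O)Nc1nn[nH]n1`

The step is the attack of an ortho heteroatom on an aryl alkyne bound to gold. I read the metal first. The ligands on Au1 at the start include a dimesityl imidazolidinylidene carbene. Its other partner is the alkyne C2-C4, held side-on. C4 carries a methyl group. C2 carries a benzene ring, and the neighbouring ring carbon bears the amino group with N3. Elsewhere on that benzene ring I find a pyridine, which carries an amide ending in a tetrazole. Energies and coordinates are those of OrbMol v2, which is a neural network potential. Now I look at which atoms move. As drawn, C4-N3 forms, and Au1-C4 breaks. The new ring runs through N3, C4, C2 and two benzene carbons, and the end drawing puts the positive charge on N3.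

The drawing leaves me with questions. How far has N3 come towards C4 in the transition structure? How does Au1 travel along the alkyne? At the saddle point C4-N3 is 2.31 Å, at the end 1.52 Å. Au1-C4 reads 2.78 Å at the transition state, against 2.25 Å at the start and 3.10 Å at the end. Au1-C2 passes from 2.24 Å at the start to 2.08 Å in the transition state and to 2.04 Å at the end. At the transition state the angle Au1-C2-C4 comes to 110°; it is 74° at the start and 132° at the end. What happens to the alkyne itself? C2-C4 runs from 1.23 Å through 1.26 Å in the transition state to 1.33 Å. Does the carbene stay in place on Au1? At the start Au1-C5 is 2.03 Å, at the saddle point 2.03 Å, at the end 2.04 Å. At the saddle point the angle C5-Au1-C2 is 171°, at the end 172°.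

I come to the energies now. OrbMol v2 was fitted to ωB97M-V/def2-TZVPD, and a small network taught at this level on similar steps corrected the electronic energies. The complex is a cation with one charge, computed without a counterion. The measure is gas-phase electronic energy, from the starting minimum. I read an activation barrier of 16.7 kcal/mol. The barrier belongs to a single starting conformer. How does the end lie against the start? The second minimum sits 2.7 kcal/mol below the first. I also note an activation barrier of 19.4 kcal/mol for the way back. Zero-point energy is left out of the electronic energies. The earlier and later steps of the cycle were not calculated.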